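Which groups sit on the reacting atoms of `C[N+:1](=[CH2:4])[N-:5]C(=O)C(F)(F)F.COC(=O)O[CH:2]=[CH2:3]>>COC(=O)O[C@H:2]1[N:5](C(=O)C(F)(F)F)[N:1](C)[CH2:4][CH2:3]1`? Two molecules stand on the left. In the one with two nitrogens, N1 carries a methyl group and a formal positive charge, and it is double-bonded to C4, a methylene end. Its neighbour N5 carries the formal negative charge and a trifluoroacetyl group, joined to N5 through the carbonyl carbon. In the other molecule, C2 and C3 are the two carbons of a double bond. C2 carries one hydrogen and a methoxycarbonyloxy group, joined to C2 through an oxygen, and C3 is a methylene end.

The step drawn here, read from left to right, is a 1,3-dipolar cycloaddition of an azomethine imine to an alkene.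

Which bonds change, and between which atoms? Two bonds form. C4-C3 joins the methylene end of the azomethine imine to the methylene end of the alkene. N5-C2 joins the negatively charged nitrogen to the carbon that bears the methoxycarbonyloxy group. C4-N1 drops to a single bond. C3-C2 drops to a single bond.

What is new in the product? The two new bonds close a five-membered ring, and the molecule carries no formal charges. C2 is now a stereocentre, with its methoxycarbonyloxy group and one hydrogen. N5 is a neutral ring nitrogen with the trifluoroacetyl group, N1 is a neutral ring nitrogen with the methyl group, and C3 and C4 are methylene groups of the ring.

The two barriers are taken from the separated molecules; one level serves throughout, B3LYP-D3(BJ)/def2-SVP, for geometries and harmonic frequencies too; free energies are for ideal gases at 1 atm each, 298.15 K; in this class two molecules meet at the saddle point. From electronic to Gibbs free energy a barrier adds three changes: zero-point energy, thermal enthalpy, and entropy times minus the temperature. This step shows 2.1 kcal/mol as electronic barrier and 18.0 kcal/mol in free energy, hence a correction of +15.9 kcal/mol. Taken alone the entropy term amounts to +15.1 kcal/mol; joining two freely moving molecules into one unit at the saddle point trades translation and rotation for vibration. Counted over 339 of the class's steps, the correction has a median of +15.1 kcal/mol; the middle four fifths reach from +14.2 kcal/mol to +16.0 kcal/mol; the step told here lies inside that range. An estimate for a further step of the class: its electronic barrier and 15.1 kcal/mol on top, give or take 0.9 kcal/mol; at least four counted steps in five bear that out. On this step the rule predicts 17.2 kcal/mol, the calculation finds 18.0 kcal/mol, 0.8 kcal/mol away, inside the margin. With the geometries unchanged, a better level, ωB97M-V/def2-TZVP, gives this step an electronic barrier of 9.7 kcal/mol.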